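In `C/[C:5](=[N:6]\C(F)(F)F)[O:7][c:9]1ccccc1>>C[C:5]([N:6](C(F)(F)F)[c:9]1ccccc1)=[O:7]`, C9-N6 has to be made and C9-O7 has to be broken. The step drawn here, read from left to right, is a Chapman rearrangement.

The molecule on the left is a phenyl imidate, built around a chain of three atoms, O7, C5 and N6, with a phenyl ring at the oxygen end and a trifluoromethyl group at the nitrogen end. C5 stands in the middle of that chain. It carries a methyl group, a single bond to O7 and a double bond to N6. O7 has two neighbours, C5 and C9. C9 is the phenyl carbon attached to oxygen, and the ring has no other substituent. N6 also has two neighbours, C5 and the carbon of the trifluoromethyl group. Neither O7 nor N6 carries a hydrogen, and no hydrogen changes place in this step. The methyl group stays on C5, and the trifluoromethyl group stays on N6.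

The phenyl ring is the group that changes partner. C9-O7 breaks, so the ring comes off oxygen, and C9-N6 forms, so the same ring carbon is now attached to nitrogen. The link between the two atoms changes as well: O7-C5 rises to a double bond and C5-N6 drops to a single bond. The two molecules are isomers, and the six-membered phenyl ring keeps all its ring bonds as drawn.

The molecule on the right is an amide: O7 is a carbonyl oxygen with C5 as its one neighbour, and N6 bears three carbons, C5, C9 and the trifluoromethyl carbon.

Gas phase, electronic energies, barriers from the reactant at its lowest located minimum; the geometries come from B3LYP-D3(BJ)/def2-SVP.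

The barrier of this step: 46.2 kcal/mol at B3LYP/def2-SVP; 45.6 kcal/mol at B3LYP-D3(BJ)/def2-SVP; the move, -0.6 kcal/mol.

In its class, 117 steps computed alike, the same change comes to -0.3 kcal/mol in the median and to between -1.6 kcal/mol and +0.2 kcal/mol in eight of ten: this step lies inside that span.

Between B3LYP/def2-SVP and B3LYP-D3(BJ)/def2-SVP the class's median move is small, -0.3 kcal/mol: on a next step of this class computed alike it is the allowance that counts: 1.3 kcal/mol around the barrier at B3LYP/def2-SVP with the median added, as in eight of ten or more of these steps.

For this step the sum is 45.9 kcal/mol and the barrier at B3LYP-D3(BJ)/def2-SVP 45.6 kcal/mol: 0.3 kcal/mol apart, within the allowance; without the median added the miss is 0.6 kcal/mol; this step is one of the 117 steps counted.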